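`C[N+:5](=[CH2:2])[C-:3](C#N)[C:9](C1CC1)=[O:8]>>C[N:5]1[CH2:2][O:8][C:9](C2CC2)=[C:3]1C#N`

`C[N+:5](=[CH2:2])[C-:3](C#N)[CH:9]=[O:8]>>C[N:5]1[CH2:2][O:8][CH:9]=[C:3]1C#N`

Read from left to right, both reactions drawn here are of one class: each is a ring closure of an acyl azomethine ylide to a 4-oxazoline.

The two structures differ at one position, the group on C9: a cyclopropyl ring, joined through one of its carbons, in the cyclopropyl member, and a hydrogen atom in the hydrogen member. The remaining atoms are common to both. Each reactant is built around N5, which carries a methyl group and the formal positive charge and is double-bonded to the methylene carbon C2. The other neighbour of N5 is C3, which carries the cyano group and the formal negative charge and is bonded to the carbonyl carbon C9, whose oxygen is O8. In both reactions C2-O8 forms, joining the methylene end to the carbonyl oxygen, and no bond breaks. In the drawing, N5-C2 drops to a single bond, C9-O8 drops to a single bond, and C3-C9 rises to a double bond. The varied group sits on C9, next to O8, the atom that gains the new bond; C9 itself gains no bond and loses none. Each product is a neutral five-membered ring of one nitrogen, one oxygen and three carbons, with a carbon-carbon double bond in the ring and the methyl, cyano and varied groups as its substituents.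

A barrier means, for both members, the height above the reactant at its lowest located minimum; the geometries come from B3LYP-D3(BJ)/def2-SVP for both kinds of energy, the harmonic frequencies from the same level; every barrier below is computed at B3LYP-D3(BJ)/def2-SVP in the gas phase; two barriers that lie 1.0 kcal/mol or less apart count as too close to call; a free energy here means 298.15 K and an ideal gas at 1 atm for every molecule.

In electronic energy, the cyclopropyl member has a barrier of 10.0 kcal/mol and the hydrogen member one of 11.1 kcal/mol: the two lie 1.1 kcal/mol apart, and the cyclopropyl member has the lower barrier.

In free energy the calculation gives 10.4 kcal/mol for the cyclopropyl member and 11.5 kcal/mol for the hydrogen member, a gap of 1.1 kcal/mol with the cyclopropyl member as the lower.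

With the change of the kind of energy the cyclopropyl member's barrier moves by +0.4 kcal/mol and the hydrogen member's by +0.4 kcal/mol: taken as the hydrogen member's barrier less the cyclopropyl member's, the gap is +1.1 kcal/mol before the change and after, the same to the tenth.

Over 30 counted pairs, made of 33 reactions of this class, a single barrier moves by a median of 0.4 kcal/mol, the gap of a pair by a median of 0.3 kcal/mol, signs left aside; eight of ten gaps stay within 0.4 kcal/mol; where the gap is called in electronic energy, in 16 pairs, the order holds in free energy in 16, turns in none and is too close to call in none; this pair is among those counted.

Where a further pair of the class comes in, the estimate of the gap in free energy is the gap in electronic energy, to within 0.4 kcal/mol in eight cases of ten; against a gap's 0.3 kcal/mol, a barrier's own median move is 0.4 kcal/mol: more, but not twice as much; what is counted is what the change of the kind of energy does to a pair's gap, not the error of the harmonic treatment.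

This pair's own move of the gap, 0.0 kcal/mol, lies within the 0.4 kcal/mol that covers eight cases of ten; the order of the two holds, with the cyclopropyl member the lower in electronic energy as in free energy.

How often such an estimate holds was counted on some computed cases of the class; for further cases it may hold less often.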